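In `N[C:7](N)=[N:5]O.C=[CH:8]C>>C=[C:8](C)[C:7](N)(N)[NH:5]O`, hydroxyguanidine reacts with propene: C7, the sole carbon of hydroxyguanidine, carries two amino groups and a double bond to N5, and N5 carries a hydroxyl group; C8, the central alkene carbon of propene, carries a methyl group, a double bond to a methylene end, and the hydrogen H8. What changes in this step is this: a carbon-carbon bond forms, a hydrogen-nitrogen bond forms, a carbon-hydrogen bond breaks and a carbon-nitrogen double bond becomes a single bond; the class of this step holds steps that start from two molecules, taken from a public data set and computed anew, that share one pattern of such changes with it. Membership goes by the changing bonds and by which of them share an atom, not by what else the molecules bear; the largest member has 10 non-hydrogen atoms. The carbon that takes the new carbon-carbon bond has no hydrogen and no carbon on it in hydroxyguanidine; its neighbours are three nitrogen atoms. The hydrogen that moves stands on an alkene carbon, neither on the methyl group nor on the methylene end. C8 gives up H8 and takes up C7 in the same step: C8-H8 breaks, C8-C7 forms, H8-N5 forms, and C7-N5 drops to a single bond. At the saddle point, the reacting atoms C7, C8, H8 and N5 form a ring of four atoms. In the product `C=[C:8](C)[C:7](N)(N)[NH:5]O`, C7 bears C8, N5 and two amino groups, N5 bears C7, the former H8 and the hydroxyl group, and C8 bears C7 in place of H8. On geometries from B3LYP-D3(BJ)/def2-SVP throughout: electronic energies in the gas phase, with barriers from the separated molecules. At M06-2X/def2-TZVP this step's barrier is 73.1 kcal/mol, at ωB97M-V/def2-TZVP 71.0 kcal/mol: a move by -2.1 kcal/mol. The 76 steps of its class computed alike show -0.9 kcal/mol in the median for that change, eight of ten between -1.6 kcal/mol and +0.5 kcal/mol: this step lies under the lower end of that span. Here the allowance outweighs the class's median move, -0.9 kcal/mol; the barrier at ωB97M-V/def2-TZVP of a next step computed alike is estimated by its barrier at M06-2X/def2-TZVP with the class's median added, give or take 1.4 kcal/mol: in the class itself that held for eight of ten or more of the steps. Taken as it is, this step's barrier at M06-2X/def2-TZVP misses the one at ωB97M-V/def2-TZVP by 2.1 kcal/mol; once the median is added the distance is 1.2 kcal/mol (the sum: 72.2 kcal/mol): within the allowance; the allowance is the longer of the span's two sides from the median, so a step beyond the end nearer the median can still lie within the allowance. This step is itself among the 76 steps counted.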